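`Cl[C:7]([CH:3]=[CH2:9])=[CH2:1].CN1C(=O)[CH:5]=[CH:8]C1=O`

Student: My paper quotes one barrier for this cycloaddition, but how far does that number depend on the level at which it is evaluated?

Tutor: Begin with the ring of atoms in which the bonds change. At the saddle point the reacting atoms C1, C7, C3, C9, C5 and C8 form a ring of six atoms, and its shape is exo. Four of these carbons come from the diene `Cl[C:7]([CH:3]=[CH2:9])=[CH2:1]`, where C7 carries the chlorine. The other two come from the maleimide `CN1C(=O)[CH:5]=[CH:8]C1=O`, where C5 and C8 each sit beside a carbonyl group of the five-membered imide ring.

Now read the changes off the drawn structures. C9-C5 forms and C1-C8 forms; these are the two new bonds. C9-C3 drops to a single bond, C7-C1 drops to a single bond, and C5-C8 drops to a single bond. C3-C7 rises to a double bond. The result is `CN1C(=O)[C@@H:5]2[CH2:9][CH:3]=[C:7](Cl)[CH2:1][C@@H:8]2C1=O`, in which a cyclohexene ring shares the edge between C5 and C8 with the imide ring.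

To speak of energies we need a convention: the level is B3LYP-D3(BJ)/def2-SVP in the gas phase and the energies are given in electronic energy, unless something else is named; a barrier is counted from the separated molecules. The saddle point and the minima on both sides were optimised there, and every other level is a single point on those structures. How high is the climb at the level of the geometries? The optimised structures yield a barrier of 8.8 kcal/mol in electronic energy above the separated molecules at B3LYP-D3(BJ)/def2-SVP in the gas phase. What is set free on the way to the product? The answer is a -48.6 kcal/mol reaction energy in electronic energy between the separate, relaxed molecules of the two sides at B3LYP-D3(BJ)/def2-SVP in the gas phase.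

What happens when the same functional name is kept and only the basis set is exchanged? The single points return a barrier of 11.8 kcal/mol in electronic energy above the separated molecules at B3LYP-D3(BJ)/def2-TZVP//B3LYP-D3(BJ)/def2-SVP in the gas phase. Set against the starting value, in electronic energy in the gas phase, the change from B3LYP-D3(BJ)/def2-SVP to B3LYP-D3(BJ)/def2-TZVP//B3LYP-D3(BJ)/def2-SVP raises the barrier, counted from the separated molecules, by 3.0 kcal/mol. For the product side this level has a -41.3 kcal/mol reaction energy in electronic energy between the separate, relaxed molecules of the two sides at B3LYP-D3(BJ)/def2-TZVP//B3LYP-D3(BJ)/def2-SVP in the gas phase.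

Which number appears with another functional in that second basis set? Here we find a barrier of 14.5 kcal/mol in electronic energy above the separated molecules at M06-2X/def2-TZVP//B3LYP-D3(BJ)/def2-SVP in the gas phase. As for the shift, in electronic energy in the gas phase, the change from B3LYP-D3(BJ)/def2-SVP to M06-2X/def2-TZVP//B3LYP-D3(BJ)/def2-SVP raises the barrier, counted from the separated molecules, by 5.7 kcal/mol. The accompanying value is a -47.3 kcal/mol reaction energy in electronic energy between the separate, relaxed molecules of the two sides at M06-2X/def2-TZVP//B3LYP-D3(BJ)/def2-SVP in the gas phase.

One level remains, back in the basis set of the geometries. It has a barrier of 7.3 kcal/mol in electronic energy above the separated molecules at PBE0-D3(BJ)/def2-SVP//B3LYP-D3(BJ)/def2-SVP in the gas phase, and beside it stands a -58.9 kcal/mol reaction energy in electronic energy between the separate, relaxed molecules of the two sides at PBE0-D3(BJ)/def2-SVP//B3LYP-D3(BJ)/def2-SVP in the gas phase. Against the level of the geometries, in electronic energy in the gas phase, the change from B3LYP-D3(BJ)/def2-SVP to PBE0-D3(BJ)/def2-SVP//B3LYP-D3(BJ)/def2-SVP lowers the barrier, counted from the separated molecules, by 1.5 kcal/mol.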